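Five atoms make up the ring in which the bonds change, in the reaction `C[N-:8][N+:6]#[C:3]C(F)(F)F.CC[C:7](C(=O)OC)=[CH2:9]>>CC[C@:7]1(C(=O)OC)[C:3](C(F)(F)F)=[N:6][N:8](C)[CH2:9]1`. The step drawn here, read from left to right, is a 1,3-dipolar cycloaddition of a nitrile imine to an alkene. In `C[N-:8][N+:6]#[C:3]C(F)(F)F` the atoms C3, N6 and N8 stand in a row: C3 carries the trifluoromethyl group and is triple-bonded to N6, which bears a formal positive charge, while N8 carries a methyl group and a formal negative charge. In `CC[C:7](C(=O)OC)=[CH2:9]` C7 carries an ethyl group and the ester group and is double-bonded to the methylene end C9. Two bonds form, C3-C7 and N8-C9, and these two close the ring. C7-C9 drops to a single bond, and C3-N6, drawn triple on the left, is drawn double on the right. Read round the ring of `CC[C@:7]1(C(=O)OC)[C:3](C(F)(F)F)=[N:6][N:8](C)[CH2:9]1`, the atoms run C3, N6, N8, C9, C7. In that ring N8 still carries its methyl group and C3 its trifluoromethyl group, C7 is bonded to four carbon atoms, and the formal charges on N6 and N8 are gone. The transition state is s-cis: the non-reacting carbonyl group on C7 has its oxygen on the same side of its bond to C7 as the double bond C7-C9.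

The setting, unless another is named: electronic energy, B3LYP-D3(BJ)/def2-SVP, the gas phase, with a barrier measured from the complex of the two partners. Bond orders are Wiberg bond orders in the IAO basis and charges are IAO charges. The pairs to look at on the path are C3 with C7 and N8 with C9: 25% into the stretch of the path in which the bonds change, the electronic energy at B3LYP-D3(BJ)/def2-SVP in the gas phase stands at 6.1 kcal/mol above the complex of the two partners; C3-C7 is 2.53 Å long (bond order 0.11), N8-C9 is 2.48 Å long (0.14). Where does the transition state lie? The transition state lies at 37% of the stretch of the path in which the bonds change. The calculation gives this saddle point a barrier that comes to 6.9 kcal/mol above the complex of the two partners, in electronic energy at B3LYP-D3(BJ)/def2-SVP in the gas phase. Beside it stands a barrier that comes to 9.7 kcal/mol above the complex of the two partners, in electronic energy at ωB97M-V/def2-TZVP//B3LYP-D3(BJ)/def2-SVP in the gas phase. How far have the two forming bonds come at the transition state? Early or late is judged here by the bond orders: on average the two forming bonds have come 23% of their way at the transition state (early under 40%, late over 60%), which makes it early; the place on the way, in per cent of the stretch, is a second measure. Which of the two, C3-C7 or N8-C9, has come further there? N8-C9 and C3-C7 are about equally far along at the transition state. And do these two bonds change together or one after the other? Along the path N8-C9 and C3-C7 change together. Taken one at a time, the two bonds give the following marks: N8-C9 is half changed at 56% of the stretch of the path in which the bonds change, and C3-C7 is half changed at 58% of that stretch. The path has a single stage. Then the pairs C3 with C7 and N8 with C9 are read once more: 99% into the stretch of the path in which the bonds change, the electronic energy at B3LYP-D3(BJ)/def2-SVP in the gas phase stands at 41.6 kcal/mol below the complex of the two partners; C3-C7 is 1.69 Å long (bond order 0.89), N8-C9 is 1.55 Å long (0.93). The point at 99% of that stretch is not the path's end: its energy stands 18.4 kcal/mol above the minimum at the product end of the path. The step as a whole has a reaction energy that comes to -60.0 kcal/mol between the minima at the two ends of the path, in electronic energy at B3LYP-D3(BJ)/def2-SVP in the gas phase.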